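The structures as drawn already show what sits at each reacting atom. `CCC[C:2]#[N+:6][S-:1]` has a propyl chain on C2, and C2 is triply bonded to N6, which carries a positive formal charge; S1 at the other end carries a negative formal charge and no other group. `C[C:7](CC#N)=[CH2:8]` has a methyl group and a cyanomethyl group on C7, and C7 is double-bonded to C8, a bare methylene end.

Each end of this alkene can meet either end of the other molecule, and this gives a fork with two paths. The path named substituted carbon at carbon joins C2 to C7 and S1 to C8. Two bonds form on it, C2-C7 and S1-C8, as drawn in `CCC[C:2]#[N+:6][S-:1].C[C:7](CC#N)=[CH2:8]>>CCC[C:2]1=[N:6][S:1][CH2:8][C@@:7]1(C)CC#N`. The path named substituted carbon at sulfur pairs the ends the other way round. Two bonds form here as well, C2-C8 and S1-C7, as drawn in `CCC[C:2]#[N+:6][S-:1].C[C:7](CC#N)=[CH2:8]>>CCC[C:2]1=[N:6][S:1][C@@:7](C)(CC#N)[CH2:8]1`. On each path the double bond between C7 and C8 drops to a single bond, and the triple bond between C2 and N6 drops to a double bond. The products are `CCCC1=NSC[C@@]1(C)CC#N` and `CCCC1=NS[C@@](C)(CC#N)C1`, each drawn with a five-membered ring. The drawings fix the bonds that form on each path, and they carry no energies.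

The forecaster reasoned that a new bond from C2 to C7 would be short and would bring the propyl, methyl and cyanomethyl groups close together. It thought that S1 would tolerate a neighbour such as C7 with ease. The forecaster assumed that the carbon-carbon bond would be the more advanced one at the transition state, and it reasoned that this bond should go to the open methylene end. The forecaster thought that the methyl group would raise the electron density at C8, and it judged that C2 would be the better match for that end. The forecaster expected that the substituted carbon at sulfur path would have the lower barrier, and it guessed a size for the gap.

What follows is electronic energy at ωB97M-V/def2-TZVP on geometries from B3LYP-D3(BJ)/def2-SVP in the gas phase wherever nothing else is named, with each barrier counted from the separated molecules. On the ordering of the two paths, the blind forecast that the substituted carbon at sulfur path would have the lower barrier holds: the barrier in electronic energy above the separated molecules at ωB97M-V/def2-TZVP//B3LYP-D3(BJ)/def2-SVP in the gas phase on the substituted carbon at sulfur path, 9.0 kcal/mol, is lower than that on the substituted carbon at carbon path, 12.6 kcal/mol. As for the size of the separation, the blind forecast of 2.5 kcal/mol for the gap by which the substituted carbon at sulfur path would lie below the other, both barriers taken in electronic energy above the separated molecules at ωB97M-V/def2-TZVP//B3LYP-D3(BJ)/def2-SVP in the gas phase, came out 1.1 kcal/mol too small, which counts as a hit. In the calculation, the substituted carbon at sulfur path is favoured over the substituted carbon at carbon path, of the paths computed, and the barrier in electronic energy above the separated molecules at ωB97M-V/def2-TZVP//B3LYP-D3(BJ)/def2-SVP in the gas phase of the substituted carbon at carbon path lies 3.6 kcal/mol above that of the substituted carbon at sulfur path.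

The next question concerns the two saddle points themselves, and here bond orders are Wiberg bond orders in the IAO basis, at B3LYP-D3(BJ)/def2-SVP. C2-C8 has made 32% of its change in bond order at the transition state of the substituted carbon at sulfur path, and S1-C7 has made 26% of its change in bond order. C2-C7 has made 29% of its change in bond order at the transition state of the substituted carbon at carbon path, and S1-C8 has made 31% of its change in bond order. For this pair of bonds, at the transition state of the substituted carbon at carbon path, S1-C8 and C2-C7 are about equally far along. Placed on the reaction coordinate, the transition state is early in both paths. Set side by side, the mean share of their change in bond order that the two forming bonds have made at the transition state of the substituted carbon at sulfur path, 29%, and that at the transition state of the substituted carbon at carbon path, 30%, are about the same.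

A separate question is how evenly each saddle point shares its progress between the two new bonds. On this count, the synchronicity at the transition state of the substituted carbon at carbon path, 0.96, is larger than that at the transition state of the substituted carbon at sulfur path, 0.90.

Two comparisons of energy remain. For the saddle points, the barrier in electronic energy above the separated molecules at B3LYP-D3(BJ)/def2-SVP in the gas phase on the substituted carbon at carbon path, 6.9 kcal/mol, is higher than that on the substituted carbon at sulfur path, 3.0 kcal/mol. For the two sides of each reaction, the reaction energy in electronic energy between the separate, relaxed molecules of the two sides at ωB97M-V/def2-TZVP//B3LYP-D3(BJ)/def2-SVP in the gas phase on the substituted carbon at sulfur path, -50.7 kcal/mol, is lower than that on the substituted carbon at carbon path, -49.3 kcal/mol.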